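`C/[N+:7]([O-:5])=[CH:2]/C1CC1.c1coc([C:4]#[CH:8])c1`

Start with what sits around the reacting atoms. In the first partner, N7 carries a methyl group and the positive formal charge, and it is bonded to O5, which carries the negative one. N7 is double-bonded to C2, and C2 bears a cyclopropyl ring and one hydrogen. In the second partner, C4 bears a furan ring, attached through the ring carbon next to the ring oxygen, and a triple bond joins C4 to C8, the terminal carbon with its one hydrogen.

The step as drawn is `C/[N+:7]([O-:5])=[CH:2]/C1CC1.c1coc([C:4]#[CH:8])c1>>C[N:7]1[O:5][CH:8]=[C:4](c2ccco2)[C@H:2]1C1CC1`.

The step drawn here, read from left to right, is a 1,3-dipolar cycloaddition of a nitrone to an alkyne.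

Two bonds form, C2-C4 and O5-C8. C2-N7 drops to a single bond, and C4-C8, triple in the alkyne, stands as a double bond in the product. There the furan ring on C4 and the cyclopropyl ring on C2 sit on neighbouring ring atoms. At the saddle point the reacting atoms form a ring of five atoms.

The saddle point and the minima on both sides were optimised at B3LYP-D3(BJ)/def2-SVP, in the gas phase. Every other level here is a single point on those geometries. A barrier in a paper always belongs to some level, so I want to see this one at several. How high is it? And how far does the number differ from one level to another?

One convention comes in here: unless something else is named, an energy here is an electronic energy at B3LYP-D3(BJ)/def2-SVP in the gas phase and a barrier is counted from the separated molecules.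

Start with the two levels whose names differ from the geometry's own in the basis set alone. With B3LYP-D3(BJ)/def2-SVP as the reference, B3LYP-D3(BJ)/6-31G(d)//B3LYP-D3(BJ)/def2-SVP moves the barrier, counted from the separated molecules, by no more than 0.4 kcal/mol, in electronic energy in the gas phase: the two values count as about the same. With B3LYP-D3(BJ)/def2-SVP as the reference, B3LYP-D3(BJ)/def2-TZVP//B3LYP-D3(BJ)/def2-SVP gives a barrier, counted from the separated molecules, that is 5.8 kcal/mol higher, in electronic energy in the gas phase.

Then come the two levels with other functionals, one of them on the basis set of the geometry's own level. With B3LYP-D3(BJ)/def2-SVP as the reference, M06-2X/6-31G(d)//B3LYP-D3(BJ)/def2-SVP gives a barrier, counted from the separated molecules, that is 1.4 kcal/mol higher, in electronic energy in the gas phase. With B3LYP-D3(BJ)/def2-SVP as the reference, ωB97X-D/def2-SVP//B3LYP-D3(BJ)/def2-SVP gives a barrier, counted from the separated molecules, that is 2.4 kcal/mol higher, in electronic energy in the gas phase.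

Now the barriers themselves, in the same order. The reference is a 5.2 kcal/mol barrier at B3LYP-D3(BJ)/def2-SVP in the gas phase, in electronic energy, above the separated molecules. Next in line is a 4.8 kcal/mol barrier at B3LYP-D3(BJ)/6-31G(d)//B3LYP-D3(BJ)/def2-SVP in the gas phase, in electronic energy, above the separated molecules. After it comes an 11.0 kcal/mol barrier at B3LYP-D3(BJ)/def2-TZVP//B3LYP-D3(BJ)/def2-SVP in the gas phase, in electronic energy, above the separated molecules. The calculation then has a 6.6 kcal/mol barrier at M06-2X/6-31G(d)//B3LYP-D3(BJ)/def2-SVP in the gas phase, in electronic energy, above the separated molecules. The last of the five is a 7.6 kcal/mol barrier at ωB97X-D/def2-SVP//B3LYP-D3(BJ)/def2-SVP in the gas phase, in electronic energy, above the separated molecules.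

What about the product side of the step? Here too the order of levels stays the same. The list opens with a -52.3 kcal/mol reaction energy at B3LYP-D3(BJ)/def2-SVP in the gas phase, in electronic energy, between the separate, relaxed molecules of the two sides. Second stands a -53.3 kcal/mol reaction energy at B3LYP-D3(BJ)/6-31G(d)//B3LYP-D3(BJ)/def2-SVP in the gas phase, in electronic energy, between the separate, relaxed molecules of the two sides. Third comes a -43.5 kcal/mol reaction energy at B3LYP-D3(BJ)/def2-TZVP//B3LYP-D3(BJ)/def2-SVP in the gas phase, in electronic energy, between the separate, relaxed molecules of the two sides. Fourth is a -58.3 kcal/mol reaction energy at M06-2X/6-31G(d)//B3LYP-D3(BJ)/def2-SVP in the gas phase, in electronic energy, between the separate, relaxed molecules of the two sides. The list closes with a -58.1 kcal/mol reaction energy at ωB97X-D/def2-SVP//B3LYP-D3(BJ)/def2-SVP in the gas phase, in electronic energy, between the separate, relaxed molecules of the two sides.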